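Which bonds change in this step, and what margin should I keep for a further step like it?

Let us begin with the drawing: `C[S@:8](=[O:9])[S:7][CH2:3]c1cccc(C(F)(F)F)c1>>C[S:8][OH:9].FC(F)(F)c1cccc([CH:3]=[S:7])c1`. On the left stands one molecule, `C[S@:8](=[O:9])[S:7][CH2:3]c1cccc(C(F)(F)F)c1`. Its S8 carries a methyl group, the oxygen O9 through a double bond, and the sulfur S7, and S8 is drawn as a stereocentre. S7 links S8 to C3. C3 is a methylene carbon: it bears two hydrogens, one of them named H3, and a benzene ring, and on that ring a trifluoromethyl group stands meta to C3.

As drawn, from left to right, this step is a syn elimination of a thiosulfinate over five centres, giving a thiocarbonyl compound and a sulfenic acid.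

The sulfenic acid on the right, `C[S:8][OH:9]`, has S8 between its methyl group and O9, and O9 bears the former H3. The thiocarbonyl compound, `FC(F)(F)c1cccc([CH:3]=[S:7])c1`, has C3 bonded to S7, to the benzene ring and to its one remaining hydrogen. Neither product is drawn with a stereocentre. On the product side one bond is new: H3-O9 forms. Two bonds are gone: H3-C3 breaks, and S7-S8 breaks. H3 passes from C3 to O9. C3-S7 rises to a double bond, and S8-O9 drops to a single bond. The five centres, taken round the ring, are C3, H3, O9, S8 and S7.

Electronic energies in the gas phase are used throughout; by reaction energy is meant the difference between the separate, relaxed molecules of the two sides; one set of geometries, optimised at B3LYP-D3(BJ)/def2-SVP, serves both levels. This step's reaction energy is 17.6 kcal/mol at M06-2X/def2-TZVP and 19.6 kcal/mol at ωB97M-V/def2-TZVP; the shift is +2.0 kcal/mol. In this class, with 83 steps counted, the shift has a median of +1.5 kcal/mol, eight of ten from +0.9 kcal/mol to +2.0 kcal/mol; this step is among those counted and lies at the upper end of that span. For a further step of this class, the estimate of the reaction energy at ωB97M-V/def2-TZVP is the value at M06-2X/def2-TZVP plus 1.5 kcal/mol; 0.6 kcal/mol is the margin, that span's farthest reach from its median; that margin is on the change of level alone. Worked on this step, 17.6 kcal/mol plus 1.5 kcal/mol makes 19.1 kcal/mol; at ωB97M-V/def2-TZVP the calculation gives 19.6 kcal/mol; the difference, 0.5 kcal/mol, is inside the margin.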